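The bonds that have to be made and broken are read from the labels of the reaction `C[CH:2]=[CH2:4].C=N[CH2:7][CH:9]=[C:8]=C>>C=N/[CH:7]=[CH:9]\[C:8](=C)[CH:2](C)[CH3:4]`. A carbon-carbon bond forms, a carbon-hydrogen bond forms, a carbon-hydrogen bond breaks, a carbon-carbon single bond becomes a double bond and two carbon-carbon double bonds become single bonds: this step and the other members of its class, steps that start from two molecules, taken from a public data set and computed anew, share this pattern of bonds. Of a structure only the changing bonds, and which of them have an atom in common, decide on membership; 10 non-hydrogen atoms is the largest member's size. C2-C8 and C4-H7 have to be made, and C7-H7 has to be broken. One molecule is propene, `C[CH:2]=[CH2:4]`: C2 is its internal alkene carbon, bearing one hydrogen and the methyl group, and C4 is its terminal methylene carbon. The other molecule, `C=N[CH2:7][CH:9]=[C:8]=C`, is an allene with an imine in its side chain. C8 is the central allene carbon, double-bonded to C9 and to an unlabelled methylene carbon; C9 bears one hydrogen and is singly bonded to C7; C7 carries H7, one further hydrogen and the imine nitrogen, whose double bond runs to a terminal methylene carbon. C2-C4 drops to a single bond, C8-C9 drops to a single bond and C7-C9 rises to a double bond. At the saddle point the reacting atoms C2, C4, H7, C7, C9 and C8 form a ring of six atoms. The product carries a new isopropyl group on C8, with C2 as its methine carbon and C4 as a methyl carbon that now holds the former H7. C7 now bears the nitrogen and one hydrogen, and the nitrogen and C8 are drawn on the same side of the new double bond. The geometries come from B3LYP-D3(BJ)/def2-SVP; the barriers, electronic energies in the gas phase, count from the separated molecules. +1.3 kcal/mol: by so much this step's barrier moves from M06-2X/def2-TZVP, 33.1 kcal/mol, to ωB97M-V/def2-TZVP, 34.4 kcal/mol. Eight of ten of the 41 steps of its class computed alike show a move between +0.5 kcal/mol and +1.5 kcal/mol, with a median of +1.1 kcal/mol: this step lies inside that span. For a next step of this class computed alike, add the class's median to its barrier at M06-2X/def2-TZVP and allow 0.6 kcal/mol either way for the barrier at ωB97M-V/def2-TZVP: in the class itself that held for eight of ten or more of the steps. Left as it stands, this step's 33.1 kcal/mol at M06-2X/def2-TZVP lies 1.3 kcal/mol from its barrier at ωB97M-V/def2-TZVP; the class's median added gives a sum of 34.2 kcal/mol, 0.2 kcal/mol away: within the allowance. This step is one of the 41 steps counted.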